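What is the barrier of the step below, and what does that word mean in each kind of energy?

The reactant `O=[c:3]1[o:9][c:4](-c2ccc(-c3cc(F)cc(F)c3)s2)[n:6][s:8]1` is a five-membered ring of C3, O9, C4, N6 and S8. C3 bears a carbonyl oxygen outside the ring and sits between O9 and S8. C4 sits between O9 and N6 and carries a thiophene ring, which in turn carries a difluorophenyl ring. N6 is joined to S8. The step as drawn is `O=[c:3]1[o:9][c:4](-c2ccc(-c3cc(F)cc(F)c3)s2)[n:6][s:8]1>>O=[C:3]=[O:9].Fc1cc(F)cc(-c2ccc([C:4]#[N+:6][S-:8])s2)c1`. As drawn, from left to right, this step is a loss of carbon dioxide from a 1,3,4-oxathiazol-2-one to a nitrile sulfide. Two ring bonds break, C4-O9 and S8-C3. C3 departs with O9 and its carbonyl oxygen as carbon dioxide, while C4, N6 and S8 stay on the thiophene ring as the nitrile sulfide.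

The forecaster reasoned that both ring bonds would have to stretch together while the ring flattened toward the linear dipole. It thought the thienyl group would stabilise the developing dipole and lower the climb through conjugation. It judged the difluorophenyl ring too remote to matter much. The forecaster expected the gain from forming carbon dioxide to be offset by the cost of the nitrile sulfide. It reasoned that this dipole would carry a weak nitrogen-sulfur bond and separated charges. It expected the step to be uphill in electronic energy.

What follows is electronic energy at ωB97M-V/def2-TZVP on geometries from B3LYP-D3(BJ)/def2-SVP in the gas phase wherever nothing else is named, with each barrier counted from the reactant at its lowest located minimum. The calculation gives a 42.6 kcal/mol barrier in electronic energy above the reactant at its lowest located minimum at ωB97M-V/def2-TZVP//B3LYP-D3(BJ)/def2-SVP in the gas phase. The blind forecast of 33.0 kcal/mol for the barrier in electronic energy above the reactant at its lowest located minimum at ωB97M-V/def2-TZVP//B3LYP-D3(BJ)/def2-SVP in the gas phase lies 9.6 kcal/mol under the calculated value.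

Adding zero-point energy brings a 40.5 kcal/mol barrier in electronic energy with zero-point energy above the reactant at its lowest located minimum at ωB97M-V/def2-TZVP//B3LYP-D3(BJ)/def2-SVP in the gas phase. Enthalpy comes next, with a 41.0 kcal/mol barrier in enthalpy above the reactant at its lowest located minimum at ωB97M-V/def2-TZVP//B3LYP-D3(BJ)/def2-SVP in the gas phase. The harmonic free energy yields a 39.0 kcal/mol barrier in free energy (harmonic, 1 atm) above the reactant at its lowest located minimum at ωB97M-V/def2-TZVP//B3LYP-D3(BJ)/def2-SVP in the gas phase. The treatment of low modes after Grimme gives each vibration an entropy between that of a harmonic oscillator and that of a free rotor, closer to the rotor the softer the vibration, while zero-point energy and enthalpy stay harmonic. With that treatment the saddle point stands at a 39.5 kcal/mol barrier in free energy (low modes after Grimme, 1 atm) above the reactant at its lowest located minimum at ωB97M-V/def2-TZVP//B3LYP-D3(BJ)/def2-SVP in the gas phase. Moving to the other standard state yields a 39.0 kcal/mol barrier in free energy (harmonic, 1 M) above the reactant at its lowest located minimum at ωB97M-V/def2-TZVP//B3LYP-D3(BJ)/def2-SVP in the gas phase. For the low modes after Grimme, the same move brings a 39.5 kcal/mol barrier in free energy (low modes after Grimme, 1 M) above the reactant at its lowest located minimum at ωB97M-V/def2-TZVP//B3LYP-D3(BJ)/def2-SVP in the gas phase.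

Now to where the step leads. The path ends on a reaction energy in electronic energy between the minima at the two ends of the path at ωB97M-V/def2-TZVP//B3LYP-D3(BJ)/def2-SVP in the gas phase that comes to 18.2 kcal/mol. Beside it stands a reaction energy in electronic energy between the minima at the two ends of the path at B3LYP-D3(BJ)/def2-SVP in the gas phase that comes to 7.8 kcal/mol. Complete separation brings a reaction energy in electronic energy between the separate, relaxed molecules of the two sides at ωB97M-V/def2-TZVP//B3LYP-D3(BJ)/def2-SVP in the gas phase that comes to 22.5 kcal/mol. The blind forecast of 8.0 kcal/mol for the reaction energy in electronic energy between the separate, relaxed molecules of the two sides at ωB97M-V/def2-TZVP//B3LYP-D3(BJ)/def2-SVP in the gas phase lies 14.5 kcal/mol under the calculated value.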